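`CC[C@@:8]1(c2ccc([N+](=O)[O-])cc2)[CH2:3][C:7](=O)[O:5]1`

An ethyl group and a para-nitrophenyl group sit on C8, the carbon that also carries O5, in the reaction `CC[C@@:8]1(c2ccc([N+](=O)[O-])cc2)[CH2:3][C:7](=O)[O:5]1>>CC[C:8](c1ccc([N+](=O)[O-])cc1)=[CH2:3].O=[C:7]=[O:5]`. The step drawn here, read from left to right, is a loss of carbon dioxide from a beta-lactone ([2+2] cycloreversion to an alkene).

What is the reactant? `CC[C@@:8]1(c2ccc([N+](=O)[O-])cc2)[CH2:3][C:7](=O)[O:5]1` contains a four-membered ring made of C8, C3, C7 and O5. As drawn, C8 is a stereocentre. C3 is a methylene carbon with two hydrogens and no other substituent, bonded to C8 and C7. C7 is a carbonyl carbon: it carries a doubly bonded oxygen outside the ring and is singly bonded to the ring oxygen O5.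

Which bonds change? C3-C7 breaks and C8-O5 breaks. These two ring bonds share no atom. C3-C8 rises to a double bond, and O5-C7 rises to a double bond.

What do the fragments become? The piece holding C7, O5 and the carbonyl oxygen is carbon dioxide, `O=[C:7]=[O:5]`, with C7 doubly bonded to each oxygen. The piece holding C8 and C3 is the alkene `[CH2:3]=[C:8](CC)c1ccc([N+](=O)[O-])cc1`. In it, C3 is a methylene end and C8 is an alkene carbon, and the stereocentre of the reactant is gone.

The structures are the gas-phase ones throughout, and a solvent model is laid on them in single-point calculations; one level serves throughout, B3LYP-D3(BJ)/def2-SVP, and the energies are electronic; each barrier stands above the reactant at its lowest located minimum.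

For this step a barrier of 34.3 kcal/mol in the gas phase stands beside one of 29.0 kcal/mol in a conductor-like polarizable continuum model of acetonitrile, a shift of -5.3 kcal/mol with the change of medium.

With 172 steps of this class counted, the same change of medium shifts the barrier by -4.1 kcal/mol in the median, and by -6.8 kcal/mol to -0.6 kcal/mol in eight of ten; this step, itself counted, lies within that span.

Turning to a further step of this class, the barrier in the conductor-like model of acetonitrile is estimated as the one in the gas phase less 4.1 kcal/mol; the margin that goes with the estimate is 3.5 kcal/mol (so far does the span reach from its median); what the margin covers is the shift's spread among the counted steps, not a model's error; the margin of this class is larger than half of its median shift (3.5 kcal/mol against 4.1 kcal/mol): in eight of ten counted steps the barrier shifts the same way, by -6.8 kcal/mol at one end and -0.6 kcal/mol at the other.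

Taking this step as the case, 34.3 kcal/mol less 4.1 kcal/mol is 30.2 kcal/mol, and the calculation in the conductor-like model of acetonitrile has 29.0 kcal/mol; the two lie 1.2 kcal/mol apart, inside the margin; had nothing been taken off, 5.3 kcal/mol would lie between the two.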